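How high is the barrier in this step? Hold that question for a moment and turn to the drawing, which you can read atom by atom.

`CC1(C)Cc2nc(NC3CCCC3)ncc2[C:4](=[O:3])C1.[IrH+:7]<-1<-2<-3<-45(<-[cH]6[cH]4[cH]1[cH-]3[cH]62)<-[NH:5](CC[O:2]5)C>>CC1(C)Cc2nc(NC3CCCC3)ncc2[C@@H:4]([OH:3])C1.[Ir+:7]1<-2<-3<-4<-5(<-[cH]6[cH]2[cH]5[cH]3[cH-]64)[O:2]CC[N:5]1C`

First comes the ketone. C4 is bonded to O3 and sits in a carbon ring, which also carries a carbon with a pair of methyl groups and is fused to a pyrimidine; a cyclopentylamino group hangs on that pyrimidine, on the carbon between its ring nitrogens. What happens here is the reduction of a carbonyl group by an iridium hydride and the amine bound beside it. What sits on the metal? In the starting complex Ir7 carries cyclopentadienyl and an amino alkoxide. Look at the labels there: a carbon chain joins N5 to O2, N5 also carries a methyl group and H5, and Ir7 carries H7. A neural network potential named OrbMol v2 produced energies and geometries. Which atoms change partners? In the drawing C4-H7 and O3-H5 form while Ir7-H7 and N5-H5 break. The pyrimidine, the cyclopentyl ring and the methyl groups keep their places in both drawings, and C4 ends as a stereocentre.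

The drawing leaves some questions open. What is the net charge? The charges drawn on the metal and on its ring cancel, and the complex is neutral. Do the partners drift apart? At the start and at the end the two molecules make up a single complex. Which arrangement do they take? The aromatic ring on C4 faces the ring ligand of Ir7, and the opposite arrangement was not computed.

Now the shape, beginning with H7. In the starting form Ir7-H7 is 1.59 Å, at the top of the barrier 1.90 Å. C4-H7 is 1.24 Å at the top of the barrier and 1.10 Å in the final form. The hydride still bridges metal and carbon at the transition state, nearer to carbon, while the proton is on the move. And H5? N5-H5 passes from 1.02 Å in the starting form to 1.21 Å at the top of the barrier, and O3-H5 is 0.98 Å in the final form. The saddle-point length of O3-H5 is left out, as the method fixes it less well. How straight is the path of that proton? At the top of the barrier the angle N5-H5-O3 comes to 169°. What does the carbonyl do meanwhile? O3-C4 moves from 1.22 Å in the starting form to 1.33 Å at the top of the barrier and to 1.41 Å in the final form. And the chelate on the metal? Ir7-N5 measures 2.08 Å at the top of the barrier, against 2.14 Å in the starting form and 1.95 Å in the final form. Ir7-O2 runs from 2.05 Å through 2.00 Å at the top of the barrier to 1.96 Å.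

Now for the energies. OrbMol v2 imitates ωB97M-V/def2-TZVPD, and a small network trained at this level on like steps corrected the electronic energies. Electronic energies hold no zero-point energy, and a hydrogen moves in this step. Barriers count from the first minimum, as gas-phase electronic energy. The answer to your opening question: the path passes through a saddle point 28.8 kcal/mol above the start. A single conformer and arrangement of the partners was followed, and a lower one is not ruled out. The end lies 13.1 kcal/mol above the start, and that leaves 15.7 kcal/mol for the reverse step. Just this step of the cycle was calculated.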